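As drawn, `C/[CH:1]=[CH:2]/[CH:4]=[CH2:6].c1coc([CH:3]=[O:5])n1>>C[C@H:1]1[CH:2]=[CH:4][CH2:6][C@@H:3](c2ncco2)[O:5]1` puts a methyl group on C1 at one end of the diene and leaves C6 at the other end a bare methylene. The aldehyde carbon C3, double-bonded to O5, carries an oxazole ring. Two bonds form, C6-C3 and C1-O5. C2-C1 drops to a single bond, C4-C2 rises to a double bond, and C6-C4 and C3-O5 each drop to a single bond. The product `C[C@H:1]1[CH:2]=[CH:4][CH2:6][C@@H:3](c2ncco2)[O:5]1` is a six-membered ring holding O5, with the methyl group on C1 and the oxazole ring on C3. The transition state is endo, and its reacting atoms form a ring of six atoms. As drawn, from left to right, this step is a hetero-Diels-Alder reaction of a diene with a heterodienophile.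

The forecaster reasoned that the oxazole ring would make the aldehyde a much better partner than a plain aliphatic aldehyde. It thought the methyl group would strengthen the diene's donor character. The forecaster argued that the strong carbon-oxygen pi bond should still make an uncatalysed carbonyl cycloaddition harder than its all-carbon analogue. The forecaster reasoned that lost diene conjugation and that same pi bond would leave the step downhill yet less exothermic than the all-carbon case.

How high is the climb? The setting, unless another is named: electronic energy, ωB97M-V/def2-TZVP//B3LYP-D3(BJ)/def2-SVP, the gas phase, with a barrier measured from the separated molecules. The calculation gives the step a barrier that comes to 19.2 kcal/mol above the separated molecules, in electronic energy at ωB97M-V/def2-TZVP//B3LYP-D3(BJ)/def2-SVP in the gas phase. The blind forecast of 24.0 kcal/mol for the barrier in electronic energy above the separated molecules at ωB97M-V/def2-TZVP//B3LYP-D3(BJ)/def2-SVP in the gas phase came out 4.8 kcal/mol too high.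

Zero-point correction yields a barrier that comes to 21.1 kcal/mol above the separated molecules, in electronic energy with zero-point energy at ωB97M-V/def2-TZVP//B3LYP-D3(BJ)/def2-SVP in the gas phase. Enthalpy comes next, with a barrier that comes to 20.2 kcal/mol above the separated molecules, in enthalpy at ωB97M-V/def2-TZVP//B3LYP-D3(BJ)/def2-SVP in the gas phase. In the harmonic free energy, the step has a barrier that comes to 34.1 kcal/mol above the separated molecules, in free energy (harmonic, 1 atm) at ωB97M-V/def2-TZVP//B3LYP-D3(BJ)/def2-SVP in the gas phase. Low modes after Grimme bring a barrier that comes to 34.9 kcal/mol above the separated molecules, in free energy (low modes after Grimme, 1 atm) at ωB97M-V/def2-TZVP//B3LYP-D3(BJ)/def2-SVP in the gas phase. The standard state of a free energy for dissolved species is the reference concentration to which every species is referred. Referred to that concentration, the harmonic treatment gives a barrier that comes to 32.2 kcal/mol above the separated molecules, in free energy (harmonic, 1 M) at ωB97M-V/def2-TZVP//B3LYP-D3(BJ)/def2-SVP in the gas phase, and the low-mode treatment gives a barrier that comes to 33.0 kcal/mol above the separated molecules, in free energy (low modes after Grimme, 1 M) at ωB97M-V/def2-TZVP//B3LYP-D3(BJ)/def2-SVP in the gas phase.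

The geometries can stay while the energy method changes. One set of structures, the saddle point and the minima on both sides as optimised at B3LYP-D3(BJ)/def2-SVP, gives a barrier in electronic energy above the separated molecules in the gas phase of 15.2 kcal/mol at B3LYP-D3(BJ)/def2-SVP, 16.6 kcal/mol at M06-2X/6-31G(d), 19.6 kcal/mol at M06-2X/def2-TZVP and 19.2 kcal/mol at ωB97M-V/def2-TZVP. As a shift, in electronic energy in the gas phase, the change from B3LYP-D3(BJ)/def2-SVP to M06-2X/6-31G(d)//B3LYP-D3(BJ)/def2-SVP raises the barrier, counted from the separated molecules, by 1.4 kcal/mol. In the same terms, in electronic energy in the gas phase, the change from B3LYP-D3(BJ)/def2-SVP to M06-2X/def2-TZVP//B3LYP-D3(BJ)/def2-SVP raises the barrier, counted from the separated molecules, by 4.4 kcal/mol.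

The medium is the last thing varied, and here the barrier, counted from the separated molecules, moves by 0.5 kcal/mol on the way from the gas phase into a conductor-like polarizable continuum model of acetonitrile, at B3LYP-D3(BJ)/def2-SVP, in electronic energy: the two values count as about the same. With the second model of that solvent, the barrier, counted from the separated molecules, moves by 0.5 kcal/mol on the way from the gas phase into the SMD (solvation model based on density) continuum model of acetonitrile, at B3LYP-D3(BJ)/def2-SVP, in electronic energy: the two values count as about the same. For the other solvent, the barrier, counted from the separated molecules, moves by 0.3 kcal/mol on the way from the gas phase into a conductor-like polarizable continuum model of toluene, at B3LYP-D3(BJ)/def2-SVP, in electronic energy: the two values count as about the same. In its second model, the barrier, counted from the separated molecules, moves by 0.7 kcal/mol on the way from the gas phase into the SMD (solvation model based on density) continuum model of toluene, at B3LYP-D3(BJ)/def2-SVP, in electronic energy: the two values count as about the same.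

Where does the step lead? The step closes with a reaction energy of -25.4 kcal/mol between the minima at the two ends of the path, in electronic energy at ωB97M-V/def2-TZVP//B3LYP-D3(BJ)/def2-SVP in the gas phase. Beside it stands a reaction energy of -21.3 kcal/mol between the minima at the two ends of the path, in electronic energy at B3LYP-D3(BJ)/def2-SVP in the gas phase. The two sides also show a reaction energy of -29.5 kcal/mol between the separate, relaxed molecules of the two sides, in electronic energy at ωB97M-V/def2-TZVP//B3LYP-D3(BJ)/def2-SVP in the gas phase. The blind forecast of -18.0 kcal/mol for the reaction energy in electronic energy between the separate, relaxed molecules of the two sides at ωB97M-V/def2-TZVP//B3LYP-D3(BJ)/def2-SVP in the gas phase came out 11.5 kcal/mol too high.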